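Which bonds have to be made and broken when `C[C:9]1=[C:8](C=O)[C@@H:5]2[O:10][C:2](=O)[C@@:4]1(C(F)(F)F)[CH:6]=[CH:1]2>>O=[C:2]=[O:10].C[c:9]1[c:4](C(F)(F)F)[cH:6][cH:1][cH:5][c:8]1C=O` is read from left to right?

Two bonds have to break, C4-C2 and C5-O10. The step drawn here, read from left to right, is a retro-Diels-Alder loss of carbon dioxide from the bicyclic adduct of a 2-pyrone and an alkyne. Between atoms that are unbonded in the reactant, no bond forms; what is new on the product side lies in bonds already present.

The reactant is one bicyclic molecule with C4 and C5 as its bridgeheads. Three bridges span them: the C9-C8 double bond, the C6-C1 double bond, and a lactone bridge in which C2 carries a carbonyl oxygen and is bonded to O10. A trifluoromethyl group stands on C4 and a hydrogen on C5, while C9 bears a methyl group and C8 a formyl group.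

The product side holds two molecules. One is carbon dioxide, built from C2, O10 and the carbonyl oxygen of the lactone, and in it O10-C2 rises to a double bond. The other is a benzene ring that carries the trifluoromethyl, methyl and formyl groups on the adjacent carbons C4, C9 and C8, with hydrogens on C6, C1 and C5. Its bonds C4-C6, C4-C9, C1-C5 and C5-C8, drawn single in the reactant, gain double-bond character. C6-C1 and C9-C8, drawn double in the reactant, become ordinary ring bonds of the benzene.

The class is one in which one molecule becomes two; everything here is at B3LYP-D3(BJ)/def2-SVP in the gas phase, the geometries and harmonic frequencies too; a reaction energy here is the product side's energy less the reactant side's, taken between the separate, relaxed molecules of the two sides. The correction of this step is -1.9 kcal/mol: its reaction energy is -45.0 kcal/mol in electronic energy and -46.9 kcal/mol with zero-point energy. Every vibration keeps some energy even at absolute zero, its zero-point energy; one molecule ends as two, so some vibrations have turned into free motion, and the product side holds less zero-point energy. Leaving the class aside and counting all 8,144 computed steps in which one molecule becomes two, none larger than 24 non-hydrogen atoms, the corrections have their median at -3.8 kcal/mol; -5.0 kcal/mol to -2.4 kcal/mol holds four in five; for any such step of a class not counted here: take 3.8 kcal/mol off its electronic reaction energy; margin 1.4 kcal/mol. For the 367 steps counted in this class alone the correction has a median of -2.1 kcal/mol and spans -2.4 kcal/mol to -1.6 kcal/mol in four cases of five; this step's own correction lies inside that range. With the class known, take 2.1 kcal/mol off a further step's electronic reaction energy to get the one with zero-point energy, with a margin of 0.5 kcal/mol (how far that range reaches from its median); such a margin covers the correction alone and says nothing of how accurate either reaction energy is. The coarser rule, worked on this step, gives -48.8 kcal/mol where the calculation has -46.9 kcal/mol: 1.9 kcal/mol apart, outside the coarser rule's margin of 1.4 kcal/mol. With the class's median instead, -45.0 kcal/mol less 2.1 kcal/mol makes -47.1 kcal/mol, 0.2 kcal/mol away from the computed -46.9 kcal/mol, inside the class's margin of 0.5 kcal/mol; here the class's rule comes nearer.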